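I look at the two drawn molecules the way the forecaster did. The forecaster thought at once of a dipole closing onto an alkene in one go, with a new ring as the result. I write down who is who before anything else: partner A is `CC(C)[C:6]#[N+:2][O-:3]`, which bears N2, O3 and C6, and partner B is `[CH2:1]=[C:9](C)OC`, which bears C1 and C9.

Now the bonds, read from the drawings alone. C6-C9 forms. O3-C1 forms. C6 carries an isopropyl group. C9 carries a methoxy group and a methyl group. C1 is a methylene end. The whole change reads `CC(C)[C:6]#[N+:2][O-:3].CO[C:9](C)=[CH2:1]>>CO[C@@:9]1(C)[C:6](C(C)C)=[N:2][O:3][CH2:1]1`.

Next I retell the forecast. The forecaster reasoned that C9 and C6 are both loaded with groups, so that the carbon-carbon bond should still be long at the saddle point. It reasoned that the open methylene end would let the oxygen come closer, so the oxygen-carbon contact was expected to be the shorter of the two. On the barrier, the forecaster argued that the methoxy group should ease the climb. It thought that the groups on C9 and the isopropyl group would push the climb back up. The forecaster concluded that both new bonds would still be long and that the alkene would keep its double-bond character, so the saddle point should come early.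

Now I go through the calculation, one question at a time. I start with geometry. The reacting atoms form a ring of five atoms at the saddle point. How long is the carbon-carbon contact there? The optimised structure has C6-C9 measuring 2.15 Å at the transition state. On this distance, the forecast of 2.40 Å for C6-C9 is 0.25 Å longer than the calculated value. For scale I note the other end, with C6-C9 measuring 1.53 Å at the product end of the path.

Then the oxygen end. What does its contact come to? I find O3-C1 measuring 2.24 Å at the transition state. The forecast of 2.10 Å for O3-C1 is 0.14 Å shorter than the calculated value and counts as a hit. But the guess that the oxygen-carbon contact would be the shorter of the two does not hold. The finished ring has O3-C1 measuring 1.43 Å at the product end of the path.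

Lengths are one view. I want bond orders as well. I fix the convention: the bond orders are of Wiberg's kind, in the IAO basis and the charges are IAO charges, at B3LYP-D3(BJ)/def2-SVP. In these terms, C6-C9 has covered 35% of the way to its product bond order at the transition state. Likewise, O3-C1 has covered 30% of the way to its product bond order. The alkene bond is the next thing to check, and it shows a bond order of 1.50 for C9-C1. The dipole shows a bond order of 2.06 for C6-N2 and a bond order of 1.37 for N2-O3. I take the mean too: on average the two forming bonds stand at 32% of their change in bond order. As to where the saddle point sits, the blind forecast that the transition state would be early holds: the transition state is early.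

I also ask about the form of the path. Here the path has a single stage.

Now the energies. I settle the convention before I quote any: barriers are counted from the complex of the two partners; unless something else is named they are given in electronic energy, in the gas phase, at ωB97M-V/def2-TZVP//B3LYP-D3(BJ)/def2-SVP.

What does each partner pay to reach its shape at the saddle point? The dipole comes in with 24.4 kcal/mol of electronic energy to distort partner A into its transition-state shape at B3LYP-D3(BJ)/def2-SVP in the gas phase. The alkene needs 9.1 kcal/mol of electronic energy to distort partner B into its transition-state shape at B3LYP-D3(BJ)/def2-SVP in the gas phase. Against these stands an electronic interaction energy of -18.2 kcal/mol between the two distorted partners at the transition state at B3LYP-D3(BJ)/def2-SVP in the gas phase. I check the bookkeeping: the 24.4 kcal/mol of electronic energy to distort partner A, the 9.1 kcal/mol of electronic energy to distort partner B and the electronic interaction energy of -18.2 kcal/mol between them add up to the barrier of 15.3 kcal/mol in electronic energy above the separated molecules at B3LYP-D3(BJ)/def2-SVP in the gas phase.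

How does the ring closure end in energy? The calculation finds a reaction energy of -36.5 kcal/mol in electronic energy between the minima at the two ends of the path at ωB97M-V/def2-TZVP//B3LYP-D3(BJ)/def2-SVP in the gas phase.

That leaves the height of the climb itself. From the complex I get a barrier in electronic energy above the complex of the two partners at ωB97M-V/def2-TZVP//B3LYP-D3(BJ)/def2-SVP in the gas phase that comes to 25.8 kcal/mol. On the height of that climb, the blind forecast of 15.0 kcal/mol for the barrier in electronic energy above the complex of the two partners at ωB97M-V/def2-TZVP//B3LYP-D3(BJ)/def2-SVP in the gas phase lies 10.8 kcal/mol under the calculated value.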